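`CC(=O)[C:7](/[CH:4]=[CH:5]\[CH:3]=[CH:9]\C)=[C:2]=O`

The one bond that has to be made is C2-C9, and none is drawn as breaking: `CC(=O)[C:7](/[CH:4]=[CH:5]\[CH:3]=[CH:9]\C)=[C:2]=O>>CC(=O)[C:7]1=[CH:4][CH:5]=[CH:3][C@@H:9](C)[C:2]1=O`. The step drawn here, read from left to right, is a six-electron ring closure of a dienylketene to a cyclohexa-2,4-dienone.

In the reactant C2 is the central carbon of the ketene, doubly bonded to C7 and to oxygen. C7 carries the acetyl group and is also joined to C4. From C4 the chain runs through C5 and C3 to C9, which carries the methyl group. C4 and C5 are doubly bonded, as are C3 and C9, so the chain holds two carbon-carbon double bonds besides the ketene. The drawn product contains a six-membered ring with a ketone in it. Read round that ring, the atoms run C2, C7, C4, C5, C3, C9, and the closing link joins C9 back to C2.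

Drawn on both sides, the remaining bonds of the chain change as well. In the same step C7-C4 rises to a double bond, and C5-C3 rises to a double bond. C2-C7 drops to a single bond, C4-C5 drops to a single bond, and C3-C9 drops to a single bond. In the product C2 bears the ketone oxygen, C7 still bears the acetyl group, and C9 bears the methyl group and a hydrogen.

The level is B3LYP-D3(BJ)/def2-SVP in the gas phase and the energies are given in electronic energy, unless something else is named; a barrier is counted from the minimum at the reactant end of the path. Bond orders are Wiberg bond orders in the IAO basis.

The atoms to watch along the path are C2 and C9. 23% into the stretch of the path in which the bonds change, the electronic energy at B3LYP-D3(BJ)/def2-SVP in the gas phase stands at 3.9 kcal/mol above the minimum at the reactant end of the path; C2-C9 is 2.42 Å long (bond order 0.12).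

Where does the transition state lie? The transition state lies at 47% of the stretch of the path in which the bonds change.

How high is that saddle point? The calculation gives a barrier of 5.7 kcal/mol in electronic energy above the minimum at the reactant end of the path at B3LYP-D3(BJ)/def2-SVP in the gas phase. Beside it stands a barrier of 9.9 kcal/mol in electronic energy above the minimum at the reactant end of the path at ωB97M-V/def2-TZVP//B3LYP-D3(BJ)/def2-SVP in the gas phase.

How far has the bond change come at the transition state? Judged by how far the bond change has come at the transition state, 30% (under 40% early, over 60% late), the transition state is early; the per cent of the stretch says where it lies on the way, which is another measure. The path runs in one stage.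

Where along the stretch does C2-C9 stand midway in its change? C2-C9 is half changed at 60% of the stretch of the path in which the bonds change.

Attention then returns to the distance between C2 and C9. 97% into the stretch of the path in which the bonds change, the electronic energy at B3LYP-D3(BJ)/def2-SVP in the gas phase stands at 14.6 kcal/mol below the minimum at the reactant end of the path; C2-C9 is 1.64 Å long (bond order 0.89). At 97% of that stretch the path is not yet at its end: the energy there lies 8.8 kcal/mol above the minimum at the product end of the path. The step as a whole has a reaction energy of -23.4 kcal/mol in electronic energy between the minima at the two ends of the path at B3LYP-D3(BJ)/def2-SVP in the gas phase.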